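The bonds to be made and broken stand at the named atoms of `COC[C@H:7](C)[CH2:5][O:3][C:9](C)=[O:2]>>COC[C:7](C)=[CH2:5].C[C:9](=[O:3])[OH:2]`: H7-O2 has to form, while H7-C7 and C5-O3 have to break. As drawn, from left to right, this step is an ester pyrolysis (syn elimination of an acid from a carboxylic or carbonic ester). The reactant is an acetate ester whose alkyl part is a branched chain with an ether group at its far end. The acyl carbon C9 carries a methyl group, the carbonyl oxygen O2 and the ester oxygen O3. O3 is joined to C5, a methylene carbon whose other bonds go to two hydrogens and to C7. C7 is the stereocentre of the molecule: it bears H7, a methyl group, a methoxymethyl group and C5. The hydrogen that O2 has to take is therefore H7, which sits on the carbon next to C5 and is the single hydrogen on C7. The methyl group on C9, the methyl group on C7 and the methoxymethyl group stand outside the set of bonds that change. At the saddle point the reacting atoms H7, O2, C9, O3, C5 and C7 form a ring of six atoms. Two products separate. In the alkene `[CH2:5]=[C:7](C)COC`, C7-C5 rises to a double bond; C5 is now a terminal methylene, and C7, with its methyl and methoxymethyl groups, is a stereocentre no longer. In the acid `C[C:9](=[O:3])[OH:2]`, O3-C9 rises to a double bond and C9-O2 drops to a single bond, and O2 bears the former H7 as the hydroxyl hydrogen.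

Electronic energies in the gas phase, barriers from the reactant at its lowest located minimum; both levels on geometries from B3LYP-D3(BJ)/def2-SVP. This step's barrier reads 50.0 kcal/mol at B3LYP-D3(BJ)/def2-SVP and 48.0 kcal/mol at B3LYP-D3(BJ)/def2-TZVP, a move by -2.0 kcal/mol. Its class, 48 steps computed alike, has a median of -0.9 kcal/mol for that change, with eight of ten from -1.6 kcal/mol to +0.1 kcal/mol: this step lies under the lower end of that span. Add the class's median to a barrier at B3LYP-D3(BJ)/def2-SVP: in eight of ten or more of these steps the sum lay within 1.0 kcal/mol of the barrier at B3LYP-D3(BJ)/def2-TZVP; on a next step of the class allow for as much. For this step the sum did not come within the allowance: 49.1 kcal/mol, 1.1 kcal/mol from its barrier at B3LYP-D3(BJ)/def2-TZVP.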